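The bonds to make in `[CH:9]#[N+:2][CH2-:6].N#C[C:3]1=[CH:1]CCC1>>N#C[C@:3]12CCC[C@H:1]1[CH2:6][N:2]=[CH:9]2` are C9-C3 and C6-C1, two new carbon-carbon bonds, and nothing has to break outright. What gives way is the alkene of the cyclopentene: C3-C1 drops to a single bond.

Take the left side one partner at a time. The first is a three-atom chain, a nitrile ylide. C9 is its end carbon, with one hydrogen and a triple bond to N2. N2 carries a formal positive charge and a single bond to C6. C6 is a methylene end with a formal negative charge. The second partner is a five-membered carbon ring with one double bond, C3 to C1. C3 carries the cyano group, and C1 carries one hydrogen. The cyano group is drawn unchanged on both sides of the arrow.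

Now trace the atoms across to the right side. C9 is bonded to C3, the carbon with the cyano group, and C6 is bonded to C1, the carbon with the hydrogen. The three-atom chain spans the two alkene carbons, so a new five-membered ring closes, made up of C3, C9, N2, C6 and C1. The triple bond of the left side is a double bond on the right, and both formal charges are gone. The original carbon ring stays, so the product has two five-membered rings that share C3-C1. C3 now has four carbon neighbours: the cyano carbon, C9, C1 and a ring methylene. C1 keeps its hydrogen and has C3, C6 and a ring methylene as neighbours. Both of these shared carbons are drawn with a defined configuration. C9-C3 and C6-C1 form in the same step.

What remains is the height of the barrier for this step. Each number in a solvent rests on single points at the gas-phase geometries, in electronic energy at B3LYP-D3(BJ)/def2-SVP, and is set against the gas phase; the barrier is counted from the complex of the two partners; up to 0.5 kcal/mol counts as about the same. The calculation gives this step a barrier of 8.7 kcal/mol in the gas phase. The conductor-like model lowers the barrier by 2.0 kcal/mol in acetonitrile and lowers it by 1.0 kcal/mol in toluene. SMD lowers the barrier by 1.6 kcal/mol in acetonitrile and lowers it by 0.7 kcal/mol in toluene. The conductor-like model and SMD lie within 0.5 kcal/mol of each other in the barrier, for each solvent. Charges are IAO charges. The labelled atoms are C9, N2 and C6 of the three-atom chain and the alkene carbons C3 and C1: C9-C3 and C6-C1 form at them, and C3-C1 drops to a single bond. The labelled atoms bear 0.12 e less charge, whatever its sign, at the transition state than at the reactant end of the path. In every 100 steps computed alike whose labelled atoms bear over 0.10 e less charge, signs aside, at the transition state, acetonitrile in the conductor-like model lowers the barrier in 31, raises it in 32 and leaves it about the same in 37: this step belongs to the 31 with the lower barrier; in SMD acetonitrile lowers this step's barrier.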